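`C/[C:4](=[C:9](\N)[CH:2]=O)[CH2:7]O`

Start with a ring of four atoms: at the transition state of this step the reacting atoms C7, C2, C9 and C4 form that ring, and every bond that changes runs between two of them. What do you have on the board? `C/[C:4](=[C:9](\N)[CH:2]=O)[CH2:7]O>>O=[CH:2][CH2:7]O.C[C:4]#[C:9]N`. In the reactant, `C/[C:4]([CH2:7]O)=[C:9](\N)[CH:2]=O`, C4 and C9 share a double bond. C4 also holds a methyl group and the methylene carbon C7, which bears a hydroxyl group. C9 also holds an amino group and the aldehyde carbon C2. You can see that C2 and C7 are not bonded to each other in the reactant, and that they are joined in `O=CCO`. C4 and C9 stay together and appear in `C[C:4]#[C:9]N` with a triple bond between them, the methyl group still on C4 and the amino group still on C9.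

Count the changes for yourself. One bond forms, C7-C2. Two bonds break, C7-C4 and C9-C2. C9-C4 is the fourth bond on the ring, drawn double on the left and triple on the right.

A word on conventions: what follows is electronic energy at B3LYP-D3(BJ)/def2-SVP in the gas phase wherever nothing else is named, with each barrier counted from the minimum at the reactant end of the path. For the bonds, the bond orders are of Wiberg's kind, in the IAO basis. The path has a single stage. Now walk along it, and put your eye on C7-C2, C7-C4 and C9-C2: at 25% of the stretch of the path in which the bonds change the electronic energy at B3LYP-D3(BJ)/def2-SVP in the gas phase is 60.8 kcal/mol above the minimum at the reactant end of the path, with C7-C2 at 2.29 Å (bond order 0.09), C7-C4 at 1.94 Å (0.77), C9-C2 at 1.48 Å (0.95).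

Where on the path does the transition state lie? The transition state comes at 56% of the stretch of the path in which the bonds change, and judged by how far the bond changes have come, the transition state is central. How high is it? The calculation finds a barrier in electronic energy above the minimum at the reactant end of the path at B3LYP-D3(BJ)/def2-SVP in the gas phase that comes to 93.9 kcal/mol. Right beside it stands a barrier in electronic energy above the minimum at the reactant end of the path at ωB97M-V/def2-TZVP//B3LYP-D3(BJ)/def2-SVP in the gas phase that comes to 94.3 kcal/mol. At that saddle point, how do C7-C2 and C7-C4 each stand against C9-C2? C7-C2 is further along than C9-C2 at the transition state, and C7-C4 is further along than C9-C2 at the transition state. And do these bonds change together or one after the other? Along the path C7-C4 changes before C9-C2, and along the path C9-C2 lags behind C7-C2.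

Look again at C7-C2, C7-C4 and C9-C2: at 100% of the stretch of the path in which the bonds change the electronic energy at B3LYP-D3(BJ)/def2-SVP in the gas phase is 53.9 kcal/mol above the minimum at the reactant end of the path, with C7-C2 at 1.52 Å (bond order 0.97), C7-C4 at 2.76 Å (0.00), C9-C2 at 2.22 Å (0.15). At 100% of that stretch the path is not yet at its end: the energy there lies 18.0 kcal/mol above the minimum at the product end of the path. The whole step has a reaction energy in electronic energy between the minima at the two ends of the path at B3LYP-D3(BJ)/def2-SVP in the gas phase that comes to 35.9 kcal/mol.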